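Read as drawn, the reaction `C[n:7]1[n:4][n:3][c:1](-c2ccccc2-c2ccncc2)[n:6]1>>C[N-:7][N+:6]#[C:1]c1ccccc1-c1ccncc1.[N:4]#[N:3]` carries one group on each of two reacting atoms: a methyl group on N7 and a phenyl ring on C1. That phenyl ring bears a pyridine ring on the ring carbon next to the one joined to C1, and the pyridine ring is attached through the carbon opposite its nitrogen. The step drawn here, read from left to right, is a loss of dinitrogen from a 2,5-disubstituted tetrazole to a nitrile imine.

The tetrazole `C[n:7]1[n:4][n:3][c:1](-c2ccccc2-c2ccncc2)[n:6]1` is a five-membered ring of four nitrogen atoms and one carbon atom. Walking round it by the labels, the sequence is C1, N3, N4, N7, N6 and back to C1. The methyl-bearing N7 therefore lies between N4 and N6, and C1, which bears the phenyl ring with its pyridine ring, called the aryl group from here on, lies between N3 and N6. N3, N4 and N6 carry no substituent. The ring divides into two arcs between C1 and N7: one through N6 alone and one through N3 and N4.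

The step cuts the ring along the second of these arcs. C1-N3 breaks and N7-N4 breaks; these are the two bonds that break, and no new bond forms between atoms that were apart in the reactant. N3 and N4 leave as dinitrogen `[N:4]#[N:3]`, in which N4-N3 rises to a triple bond. What remains is the open chain of the nitrile imine `C[N-:7][N+:6]#[C:1]c1ccccc1-c1ccncc1`: the methyl group on N7, then N6, then C1 with its aryl group. In that product C1-N6 rises to a triple bond as drawn, N6 bears a formal positive charge and N7 a formal negative charge, and the molecule is neutral overall. One molecule thus gives two, and the reactant and both products are uncharged overall.

The pyridine nitrogen carries no label and takes no part in the bonds that change as drawn. The two ends of the step show which atoms part and which bonds differ in drawn order; they show nothing of the path between them. The methyl group stays on N7 and the aryl group stays on C1 from one end of the step to the other.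

At B3LYP-D3(BJ)/def2-SVP in the gas phase: electronic energies, counted from the minimum at the reactant end of the path; a bond's progress is the share made of its change in Wiberg bond order between the path's two ends. This step's barrier is 42.0 kcal/mol and its reaction energy +20.9 kcal/mol. The saddle point in numbers: C1-N3 1.80 Å (bond order 0.53) and N7-N4 2.14 Å (bond order 0.34). There the two breaking bonds have come 68% of their way on the mean; in its class, 215 steps computed alike, the median is 68% and eight of ten lie between 67% and 70%: this step lies at that median. Cut in two at their median reaction energy, +18.9 kcal/mol, these steps stand so: the less uphill half has its saddle points at a median of 68%, the other half at 68%: within a point of each other: in this class the two halves do not part; this step is of the more uphill half. Its class beside two others computed alike, in the order of their median reaction energies; each gives that median and the median of how far the bonds have come at the saddle points: 333 steps of the kind an intramolecular Diels-Alder reaction: -36.3 kcal/mol, 35%; 32 steps of the kind a Diels-Alder reaction of a 2-pyrone with an alkene: -13.6 kcal/mol, 40%; this step's own class, 215 steps: +18.9 kcal/mol, 68%. Eight of ten or more of the steps of this step's class keep within 2 points of its median; allow for as much on a next step of the class. At the more reliable ωB97M-V/def2-TZVP the median reaction energy for the Diels-Alder reaction of a 2-pyrone with an alkene would be about -21 kcal/mol in place of -13.6 kcal/mol.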